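The ring of atoms in which the bonds change has five members at the saddle point of this reaction: `C[C:1](C#N)=[N+:5]=[N-:9].FC(F)(F)[N:3]=[CH2:2]>>C[C@:1]1(C#N)[N:5]=[N:9][N:3](C(F)(F)F)[CH2:2]1`. Those five atoms are C1, N5, N9, N3 and C2.

The step drawn here, read from left to right, is a 1,3-dipolar cycloaddition of a diazo compound to an imine.

What does the diazo compound bring? It is `C[C:1](C#N)=[N+:5]=[N-:9]`. Its carbon C1 carries a methyl group and a cyano group and is double-bonded to N5. N5 is double-bonded to the terminal nitrogen N9. As drawn, N5 has a formal positive charge and N9 a formal negative charge. This chain supplies three of the five atoms.

What does the imine bring? It is `[CH2:2]=[N:3]C(F)(F)F`. C2 is a methylene end, double-bonded to N3, and N3 carries the trifluoromethyl group. These two atoms complete the five. The methyl, cyano and trifluoromethyl groups stay on their atoms on both sides of the arrow.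

Which atoms become joined? Two bonds form. C1-C2 forms between the diazo carbon and the methylene end. N9-N3 forms between the terminal nitrogen of the diazo compound and the imine nitrogen.

What becomes of the double bonds? C1-N5 drops to a single bond. C2-N3 drops to a single bond. N5 and N9 are joined by a double bond in both drawings, and the product side shows no formal charge on them.

What is new in the product? It is `C[C@@:1]1(C#N)[CH2:2][N:3](C(F)(F)F)[N:9]=[N:5]1`, a ring closed by the two new bonds. C1 now bears the methyl group, the cyano group, N5 and C2, and is drawn with one configuration. N3 now bears the trifluoromethyl group, N9 and C2.

In this class two molecules meet at the saddle point; level, geometries and harmonic frequencies: B3LYP-D3(BJ)/def2-SVP, gas phase; both barriers count from the separated molecules.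

The energy that vibrations keep at absolute zero, the zero-point energy, differs between starting point and saddle point: that difference is added.

10.1 kcal/mol in electronic energy, 11.3 kcal/mol with zero-point energy: a correction of +1.2 kcal/mol.

Over 54 counted reactions of the class: a median of +1.7 kcal/mol, +1.2 kcal/mol to +2.1 kcal/mol for four in five.

Among these reactions a correction of +1.7 kcal/mol brought the electronic barrier to the one with zero-point energy, within a margin of 0.5 kcal/mol, in at least four cases in five.

10.1 kcal/mol plus 1.7 kcal/mol makes 11.8 kcal/mol; computed: 11.3 kcal/mol; the gap, 0.5 kcal/mol, lies inside the margin.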